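In the reactant `CO[C@H:9]1[C:7](=O)[CH:2]=[C:8]1c1ccncc1`, C9 carries a methoxy group and a hydrogen and is drawn as a stereocentre, C8 carries a pyridine ring joined through the carbon opposite its nitrogen, C7 carries the carbonyl oxygen, and C2 carries a hydrogen. The product is `CO/[CH:9]=[C:8](/c1ccncc1)[CH:2]=[C:7]=O`. The step drawn here, read from left to right, is an electrocyclic ring opening of a cyclobutenone to a vinylketene.

The reactant holds a four-membered carbon ring next to its pyridine ring. Within the four-membered ring, C9 is bonded to C7 and to C8, and C2 is bonded to C7 and, by a double bond, to C8. On the product side, C7-C9 is lost, and the four-membered ring opens at that bond. C8-C9 rises to a double bond, and the methoxy group now stands on a doubly bonded carbon, with the stereocentre at C9 gone. C2-C8 drops to a single bond. C7-C2 rises to a double bond, and C7 now has two double bonds, one to C2 and one to oxygen. The product is a chain running from C9 through C8 and C2 to C7, with the pyridine ring as a branch on C8.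

Both levels are run on one set of geometries, from B3LYP-D3(BJ)/def2-SVP; by reaction energy is meant the difference between the reactant and the product, each at its lowest located minimum; the energies are electronic, in the gas phase. At M06-2X/def2-TZVP this step's reaction energy is -5.5 kcal/mol; at ωB97M-V/def2-TZVP it is -3.2 kcal/mol; that is a shift of +2.3 kcal/mol. Within the class, over 919 counted steps, the median shift is +2.5 kcal/mol, with eight of ten between +2.0 kcal/mol and +3.1 kcal/mol; this step, one of those counted, lies inside that span. For a further step of this class, the estimate of the reaction energy at ωB97M-V/def2-TZVP is the value at M06-2X/def2-TZVP plus 2.5 kcal/mol, usually to within 0.6 kcal/mol (how far the span above reaches from its median); such a margin covers the move from one level to the other and says nothing of the error left at the second. On this step: -5.5 kcal/mol plus 2.5 kcal/mol gives -3.0 kcal/mol; the value computed at ωB97M-V/def2-TZVP is -3.2 kcal/mol, 0.2 kcal/mol away, inside the margin.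

How often such an estimate holds was counted on some computed cases of the class; for further cases it may hold less often.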